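`C[Si](C)(C)[C@H:2]1[CH:9]=[C:7](C(F)(F)F)[O:5]1>>C[Si](C)(C)/[CH:2]=[CH:9]/[C:7](C(F)(F)F)=[O:5]`

`Fc1cc(F)cc([C@@H:2]2[CH:9]=[C:7](C(F)(F)F)[O:5]2)c1>>Fc1cc(F)cc(/[CH:2]=[CH:9]/[C:7](C(F)(F)F)=[O:5])c1`

Each of the two reactions drawn here, read from left to right, is a four-electron ring opening of a 2H-oxete.

What stays the same in both reactions is the core: a four-membered ring of one oxygen atom and three carbon atoms, with one carbon-carbon double bond in the ring. Going round the ring, C2 is bonded to O5 and to C9, C9 is joined by the double bond to C7, and C7 is also bonded to O5. C7 carries a trifluoromethyl group, C9 a hydrogen atom, and C2 a hydrogen atom and the group that varies. In both reactions O5-C2 breaks and the ring opens; no new bond forms between atoms that were apart. O5-C7 rises to a double bond, C9-C2 rises to a double bond, and C7-C9 drops to a single bond. The one group that is changed sits directly on C2, an atom of the breaking bond. In the trimethylsilyl member C2 is bonded to the silicon atom of a trimethylsilyl group, whose silicon carries three methyl groups. In the 3,5-difluorophenyl member C2 is bonded to a carbon atom of a benzene ring that has fluorine atoms at both positions meta to that carbon. Each product is an open-chain ketone: C7 is the carbonyl carbon, O5 the carbonyl oxygen, the trifluoromethyl group stays on C7, and the chain runs on through a trans double bond between C9 and C2, which still carries its group.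

A gap is called only where it is larger than 1.0 kcal/mol; the numbers compared are electronic energies at B3LYP-D3(BJ)/def2-SVP; either member's barrier starts from the reactant at its lowest located minimum; each structure is the one optimised in the gas phase, with the solvent model added by a single-point calculation.

The trimethylsilyl member's barrier stands at 25.5 kcal/mol and the 3,5-difluorophenyl member's at 16.7 kcal/mol in the gas phase; between the two lies a gap of 8.8 kcal/mol, the 3,5-difluorophenyl member being the lower.

The barriers in a conductor-like polarizable continuum model of acetonitrile are 23.9 kcal/mol for the trimethylsilyl member and 14.7 kcal/mol for the 3,5-difluorophenyl member; the 3,5-difluorophenyl member's is the lower by 9.2 kcal/mol.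

The barriers move by -1.6 kcal/mol for the trimethylsilyl member and by -2.0 kcal/mol for the 3,5-difluorophenyl member between the gas phase and the conductor-like model of acetonitrile; the 3,5-difluorophenyl member's barrier less the trimethylsilyl member's makes a gap of -8.8 kcal/mol before the change and of -9.2 kcal/mol after, a move of 0.4 kcal/mol.

Over 368 counted pairs, made of 264 reactions of this class, barriers move by 1.8 kcal/mol in the median, gaps by 0.4 kcal/mol, each taken without its sign; in eight of ten pairs the gap moves by 0.9 kcal/mol at most; the order that is called in the gas phase, in 296 pairs, stands in the conductor-like model of acetonitrile in 287, is turned round in none and is too close to call in 9; the count takes in this pair too.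

For a further pair of this class, the gap in the conductor-like model of acetonitrile is usually found within 0.9 kcal/mol of the gap in the gas phase; the barriers themselves move at least twice as far: 1.8 kcal/mol in the median against 0.4 kcal/mol; the 0.9 kcal/mol comes from the spread of the gaps' moves and says nothing of the error of the continuum model.

For this pair the gap's move is 0.4 kcal/mol: within the 0.9 kcal/mol that covers eight cases of ten; the 3,5-difluorophenyl member has the lower barrier in the gas phase and in the conductor-like model of acetonitrile alike: the order holds.

How often such an estimate holds was counted on some computed cases of the class; for further cases it may hold less often.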